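`C[C:4]#[C:7]C.c1ccc2c(c1)O[B:3]([Cl:9])O2`

Look at what sits on the reacting atoms before you do anything else. C4 and C7 are the two carbons of a triple bond, and each of them carries one methyl group. B3 carries Cl9 and two oxygens, and those oxygens belong to a ring fused to a benzene ring. Here is the step as drawn: `C[C:4]#[C:7]C.c1ccc2c(c1)O[B:3]([Cl:9])O2>>C/[C:4](=[C:7](\C)[Cl:9])[B:3]1Oc2ccccc2O1`. The step drawn here, read from left to right, is a haloboration of an alkyne, boron and the halogen adding to one side over four centres. Read the two sides against each other and you see two bonds form, C4-B3 and C7-Cl9, and one break, B3-Cl9. Both oxygens stay on B3 on the right-hand side, and each methyl group stays on its carbon.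

What should you expect from these structures alone? The forecaster reasoned that the two ring oxygens would donate into the empty boron orbital. It thought that boron would then be a weaker acceptor than a boron with only halogens on it, and it expected a soft first contact with the alkyne. The forecaster guessed the height of the barrier from that soft contact. The forecaster reasoned that C4-B3 would develop before B3-Cl9 gave way. It pictured positive character building on C7, which would then pull the chlorine across. It expected two stages through one saddle, a boron attachment and then a chlorine shift. The forecaster judged that the transition state would be central.

Now follow the path, and keep your eye on three bonds: C4-B3, C7-Cl9 and B3-Cl9. Unless something else is named, an energy here is an electronic energy at B3LYP-D3(BJ)/def2-SVP in the gas phase, and a barrier is counted from the complex of the two partners. The bond orders are of Wiberg's kind, in the IAO basis and the charges are IAO charges. Begin with B3 and C4, then read off Cl9: at 1% of the stretch of the path in which the bonds change the electronic energy at B3LYP-D3(BJ)/def2-SVP in the gas phase is 14.9 kcal/mol above the complex of the two partners, with C4-B3 at 2.45 Å (bond order 0.11), C7-Cl9 at 2.99 Å (0.00), B3-Cl9 at 1.77 Å (1.12).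

Where does the transition state lie? The transition state comes at 39% of the stretch of the path in which the bonds change. The blind forecast that the transition state would be central holds: the three forming and breaking bonds have made 46% of their change in bond order at the transition state, on average: by that measure (under 40% early, over 60% late) it is central; where it lies on the way, in per cent of the stretch, is another measure. Compare C4-B3 with the other two bonds: at the transition state, C4-B3 is further along than B3-Cl9, and at the transition state, C7-Cl9 is less advanced than C4-B3.

How high is the saddle? The calculation gives a barrier in electronic energy above the complex of the two partners at ωB97M-V/def2-TZVP//B3LYP-D3(BJ)/def2-SVP in the gas phase that comes to 32.2 kcal/mol. It also gives a barrier in electronic energy above the complex of the two partners at B3LYP-D3(BJ)/def2-SVP in the gas phase that comes to 29.2 kcal/mol. The blind forecast of 27.0 kcal/mol for the barrier in electronic energy above the complex of the two partners at B3LYP-D3(BJ)/def2-SVP in the gas phase was 2.2 kcal/mol too low.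

Do the bonds change together or one after the other? Along the path B3-Cl9 and C7-Cl9 change together. Take Cl9 with its two partners, B3 and C7: B3-Cl9 reaches half of its change at 44% of the stretch of the path in which the bonds change, and C7-Cl9 reaches half of its change at 46% of that stretch. The blind forecast that C4-B3 would change before B3-Cl9 along the path has the numbers leaning for it: they put C4-B3 ahead, though not by enough on every measure for a firm call. On the shape of the path, the forecast that the path would run in two stages does not hold: the path has a single stage.

Next, look at C7 and Cl9 once more: at 74% of the stretch of the path in which the bonds change the electronic energy at B3LYP-D3(BJ)/def2-SVP in the gas phase is 5.2 kcal/mol above the complex of the two partners, with C4-B3 at 1.54 Å (bond order 0.92), C7-Cl9 at 1.82 Å (0.93), B3-Cl9 at 2.49 Å (0.17). At 74% of that stretch the path is not yet at its end: the energy there lies 13.0 kcal/mol above the minimum at the product end of the path. The step as a whole has a -7.8 kcal/mol reaction energy in electronic energy between the minima at the two ends of the path at B3LYP-D3(BJ)/def2-SVP in the gas phase.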